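A synthetic chemist starts with the groups on and next to the reacting atoms, as drawn: `C[N+:4]([C-:1](c1c(F)c(F)c(F)c(F)c1F)[CH:5]=[CH2:6])=[CH2:7]>>C[N:4]1[C:1](c2c(F)c(F)c(F)c(F)c2F)=[CH:5][CH2:6][CH2:7]1`. The step drawn here, read from left to right, is a 1,5-electrocyclisation of a C-vinyl azomethine ylide. On the left-hand side, C1 carries the formal negative charge and has three partners: a benzene ring bearing five fluorines, which is a pentafluorophenyl group, the nitrogen N4, and the vinyl carbon C5. N4 carries the formal positive charge; it bears a methyl group and is double-bonded to C7, a methylene end with two hydrogens. C5 bears one hydrogen and is double-bonded to C6, another methylene end. The two ends that meet, C6 and C7, carry hydrogens only. The reactant is an open chain apart from its fluorinated benzene ring, and its two formal charges cancel, leaving the molecule neutral overall.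

The product is drawn with no formal charges. It has a new ring of five atoms, one nitrogen and four carbons, attached to the fluorinated benzene ring. Going round the new ring from the nitrogen, N4 is bonded to C1, C1 to C5, C5 to C6, C6 to C7, and C7 to N4. The one new bond is C7-C6, which joins the two methylene ends and closes the ring. The drawing marks no bond as broken outright. N4-C7 drops to a single bond, C5-C6 drops to a single bond, and C1-C5 rises to a double bond.

Only the level of the energy changes: the geometries are those of B3LYP-D3(BJ)/def2-SVP; the energies are electronic, in the gas phase; by reaction energy is meant the difference between the reactant and the product, each at its lowest located minimum. At B3LYP-D3(BJ)/def2-SVP this step's reaction energy is -35.5 kcal/mol; at B3LYP-D3(BJ)/def2-TZVP it is -33.4 kcal/mol: a shift of +2.1 kcal/mol. In this class, with 124 steps counted, shifts run from +2.3 kcal/mol to +3.9 kcal/mol in eight cases of ten, with a median of +2.9 kcal/mol; this step is among those counted and lies under that span. For a further step in this class, add 2.9 kcal/mol to the value at B3LYP-D3(BJ)/def2-SVP, and the result estimates its reaction energy at B3LYP-D3(BJ)/def2-TZVP, usually to within 1.0 kcal/mol, that span's farthest reach from its median; the margin tells how well the one level can stand in for the other in this class, not how accurate either is. This step by the rule: -35.5 kcal/mol plus 2.9 kcal/mol comes to -32.6 kcal/mol; the value computed at B3LYP-D3(BJ)/def2-TZVP is -33.4 kcal/mol, a gap of 0.8 kcal/mol, inside the margin; since the margin is the span's longer side, a step beyond the end nearer the median can still lie inside it.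

How often such an estimate holds was counted on some computed cases of the class; for further cases it may hold less often.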